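`C[N-:6][N+:4]#[C:8]C(F)(F)F.C1CC[C:1](=[O:2])C1`

In the open-chain molecule, a methyl group sits on N6 and a trifluoromethyl group on C8, and these two atoms are the ends of the chain N6, N4, C8. N6 carries a formal negative charge and the central N4 a formal positive charge, and N4 is joined to C8 by a triple bond. The other molecule is cyclopentanone: its carbonyl carbon C1 belongs to a five-membered ring of carbons, a methylene group stands on either side of it, and O2 is the carbonyl oxygen. C1 bears no hydrogen.

The step as drawn runs `C[N-:6][N+:4]#[C:8]C(F)(F)F.C1CC[C:1](=[O:2])C1>>C[N:6]1[N:4]=[C:8](C(F)(F)F)[O:2][C:1]12CCCC2`. As drawn, from left to right, this step is a 1,3-dipolar cycloaddition of a nitrile imine to a carbonyl group.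

Two bonds form, each joining one end of the chain to one atom of the carbonyl group. C8-O2 forms between the carbon that bears the trifluoromethyl group and the oxygen. N6-C1 forms between the nitrogen that bears the methyl group and the carbonyl carbon. C8-N4 drops to a double bond, and O2-C1 drops to a single bond.

The product holds a new five-membered ring, made up of two nitrogens, one oxygen and two carbons, and the formal charges of the open-chain molecule are gone from it. C1 now bears O2 and N6 beside its two methylene neighbours, and it is the spiro atom shared by the new ring and the carbocycle.

Barriers from the separated molecules, in electronic energy, in the gas phase, on geometries optimised at B3LYP-D3(BJ)/def2-SVP. 5.2 kcal/mol at B3LYP-D3(BJ)/def2-SVP, 8.3 kcal/mol at ωB97M-V/def2-TZVP: this step's barrier moves by +3.1 kcal/mol between the two. In its class, 35 steps computed alike, the same change comes to +2.4 kcal/mol in the median and to between +1.5 kcal/mol and +4.5 kcal/mol in eight of ten: this step lies inside that span. Add the class's median to a barrier at B3LYP-D3(BJ)/def2-SVP: in eight of ten or more of these steps the sum lay within 2.1 kcal/mol of the barrier at ωB97M-V/def2-TZVP; on a next step of the class allow for as much. For this step the sum is 7.6 kcal/mol and the barrier at ωB97M-V/def2-TZVP 8.3 kcal/mol: 0.7 kcal/mol apart, within the allowance; taken as it is, the barrier at B3LYP-D3(BJ)/def2-SVP misses that at ωB97M-V/def2-TZVP by 3.1 kcal/mol; this step is itself among the 35 steps counted.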